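Question: for the shift of the carbamoyl group from nitrogen to oxygen in `C[N:5]([C:2](N)=[O:8])[C:7](N)=O`, how high is the barrier, and how does the number move when the same structures are taken to other levels?

Answer. Two bonds carry the step. C7-O8 forms and N5-C7 breaks. With its labels the reaction is `C[N:5]([C:2](N)=[O:8])[C:7](N)=O>>C/[N:5]=[C:2](\N)[O:8][C:7](N)=O`. In the reactant, N5 bears a methyl group and two carbamoyl carbons, C2 and C7, and O8 is the carbonyl oxygen on C2. The carbon C7, with its own amino group and oxygen, leaves N5 and ends on O8. The atoms between them adjust in the same step: N5-C2 rises to a double bond, and C2-O8 drops to a single bond. The product is `C/[N:5]=[C:2](\N)[O:8][C:7](N)=O`, in which O8 bridges C2 and C7. The path from N5 through C2 to O8 and on to C7 closes on itself while C7 is passed across, so the reacting atoms at the saddle point form a ring of four atoms.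

What does this passage cost, and how does the product end compare with the reactant end? For the bookkeeping, energies are given in electronic energy at B3LYP-D3(BJ)/def2-SVP in the gas phase, unless something else is named, and a barrier is counted from the minimum at the reactant end of the path. For the climb the calculation gives a barrier in electronic energy above the minimum at the reactant end of the path at B3LYP-D3(BJ)/def2-SVP in the gas phase that comes to 53.5 kcal/mol. For the whole step it gives a 24.3 kcal/mol reaction energy in electronic energy between the minima at the two ends of the path at B3LYP-D3(BJ)/def2-SVP in the gas phase.

What do the other levels give? The saddle point and the minima on both sides stay as optimised, and each further level is a single point on them. Take the closest name next, the level that lacks only the dispersion term. There the calculation gives a barrier in electronic energy above the minimum at the reactant end of the path at B3LYP/def2-SVP//B3LYP-D3(BJ)/def2-SVP in the gas phase that comes to 52.4 kcal/mol. The step as a whole comes out with a 23.3 kcal/mol reaction energy in electronic energy between the minima at the two ends of the path at B3LYP/def2-SVP//B3LYP-D3(BJ)/def2-SVP in the gas phase.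

Then comes the level whose name changes in both parts. For the climb the calculation gives a barrier in electronic energy above the minimum at the reactant end of the path at M06-2X/def2-TZVP//B3LYP-D3(BJ)/def2-SVP in the gas phase that comes to 53.8 kcal/mol. Between the two ends it gives a 22.5 kcal/mol reaction energy in electronic energy between the minima at the two ends of the path at M06-2X/def2-TZVP//B3LYP-D3(BJ)/def2-SVP in the gas phase. How does that barrier stand against the one at the level of the geometry? According to the calculation, in electronic energy in the gas phase, the change from B3LYP-D3(BJ)/def2-SVP to M06-2X/def2-TZVP//B3LYP-D3(BJ)/def2-SVP moves the barrier, counted from the minimum at the reactant end of the path, by 0.3 kcal/mol, which counts as about the same.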